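`C=[C:4]=[N:6][C:9](O)=[CH2:2].[CH4:7]`

Two bonds have to be made, C2-H7 and C7-C4, and one has to be given up: C7-H7 breaks. The partners are `C=[C:4]=[N:6][C:9](O)=[CH2:2]` and methane, `[CH4:7]`, and the outcome is `C=[C:4](/[N:6]=[C:9](/O)[CH3:2])[CH3:7]`.

What does each atom do? C7 is the carbon of methane and H7 is one of its hydrogens. C4 is the middle carbon of the cumulated unit, doubly bonded to a terminal methylene on one side and to N6 on the other. N6 is singly bonded to C9, which carries the hydroxyl group and the methylene end C2. The methyl group goes to C4 and the hydrogen goes to C2.

What happens to the bonds in between? C4-N6 drops to a single bond. C9-N6 rises to a double bond. C2-C9 drops to a single bond. The terminal methylene on C4 keeps its double bond, and the hydroxyl group stays on C9.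

How do the reacting atoms lie at the saddle point? They form a ring of six atoms: C7, H7, C2, C9, N6 and C4.

Where do the geometries come from? The saddle point and the minima on both sides of it were optimised at B3LYP-D3(BJ)/def2-SVP in the gas phase, and every other level is a single point on those geometries.

How high is the barrier at the geometry's own level? As a convention, what follows is electronic energy at B3LYP-D3(BJ)/def2-SVP in the gas phase wherever nothing else is named, with each barrier counted from the separated molecules. For this step the optimised structures yield a barrier of 42.5 kcal/mol in electronic energy above the separated molecules at B3LYP-D3(BJ)/def2-SVP in the gas phase.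

What does the level without the dispersion term give, with the basis set kept? The single points lead to a barrier of 47.5 kcal/mol in electronic energy above the separated molecules at B3LYP/def2-SVP//B3LYP-D3(BJ)/def2-SVP in the gas phase. As for the shift, set against B3LYP-D3(BJ)/def2-SVP, B3LYP/def2-SVP//B3LYP-D3(BJ)/def2-SVP raises the barrier, counted from the separated molecules, by 5.1 kcal/mol, both in electronic energy in the gas phase.

What comes with the next name in the series? Here the result is a barrier of 47.6 kcal/mol in electronic energy above the separated molecules at M06-2X/def2-TZVP//B3LYP-D3(BJ)/def2-SVP in the gas phase. In the comparison, set against B3LYP-D3(BJ)/def2-SVP, M06-2X/def2-TZVP//B3LYP-D3(BJ)/def2-SVP raises the barrier, counted from the separated molecules, by 5.2 kcal/mol, both in electronic energy in the gas phase.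

And the last level? It assigns the step a barrier of 47.6 kcal/mol in electronic energy above the separated molecules at ωB97M-V/def2-TZVP//B3LYP-D3(BJ)/def2-SVP in the gas phase. Set against B3LYP-D3(BJ)/def2-SVP, ωB97M-V/def2-TZVP//B3LYP-D3(BJ)/def2-SVP raises the barrier, counted from the separated molecules, by 5.1 kcal/mol, both in electronic energy in the gas phase.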